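Look at the two molecules with me, and start where the forecaster started. On seeing the structures, the forecaster thought of a four-centre exchange, in which an N-H bond of one molecule would add across a carbon-carbon single bond of the other. Let us name things: partner A is `N[NH2:2]`, which bears N2 and H2, and partner B is `C=[CH:9][CH:3]=O`, which bears C3 and C9. The whole change, with labels on the reacting atoms, is `C=[CH:9][CH:3]=O.N[NH2:2]>>C=[CH2:9].N[NH:2][CH:3]=O`.

What must happen can be read straight off the drawing. N2-C3 forms and H2-C9 forms. N2-H2 breaks and C3-C9 breaks. The products are `C=[CH2:9]` and `N[NH:2][CH:3]=O`. The reacting atoms N2, C3, C9 and H2 make a ring of four atoms at the saddle point.

How did the forecaster get from there to a barrier? The forecaster reasoned that the hydrogen would have to bridge two centres while the nitrogen lone pair builds its bond to carbon, and it reasoned that the overlap in so small a ring should be poor. The forecaster thought that the polarised carbonyl carbon would welcome the nitrogen. It reasoned, mistakenly, that a vinyl group on C9 could spread charge as the carbon-carbon bond lengthens; in fact C9 is itself a vinyl carbon, and the charge left on it would sit in a σ orbital, out of conjugation with the double bond. The forecaster judged that the amino group on N2 would also help a little. None of this, in the forecaster's view, would let the step escape the four-centre constraint, so the climb was expected to stay very costly.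

And where on the path would the saddle point lie? The forecaster argued that the step would trade a carbon-carbon and an N-H bond for a bond from carbon to hydrogen and an amide-like bond from carbon to nitrogen, so that the energy change should lie between nothing and a mild release. From that the forecaster concluded that the transition state would stand in the middle of the path. The breaking carbon-carbon bond was expected to be stretched clearly beyond its resting length. The hydrogen was pictured as shared between nitrogen and carbon, with its new bond to C9 expected to be partway closed.

Now to the calculation, geometry first. Take the bond that joins the formyl carbon to the vinyl carbon. The optimised path begins with C3-C9 at 1.48 Å at the reactant end of the path, and the saddle point has C3-C9 at 1.95 Å at the transition state. On this stretch, the forecast of 2.05 Å for C3-C9 came out 0.10 Å too long, which counts as a hit.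

What about the hydrogen on its way across? At the saddle point you find N2-H2 at 1.25 Å and H2-C9 at 1.44 Å. The forecast of 1.45 Å for H2-C9 came out 0.01 Å too long, which counts as a hit. The motion along the reaction coordinate appears as a single imaginary frequency of 1635i cm-1, and in it H2-C9 makes up 58% of the stretching of the four forming and breaking bonds in the imaginary mode.

How high is the climb? A convention before the number: the level is ωB97M-V/def2-TZVP//B3LYP-D3(BJ)/def2-SVP in the gas phase and the energies are given in electronic energy, unless something else is named; a barrier is counted from the separated molecules. The computed result is a barrier in electronic energy above the separated molecules at ωB97M-V/def2-TZVP//B3LYP-D3(BJ)/def2-SVP in the gas phase that comes to 59.1 kcal/mol. For that height, the blind forecast of 58.0 kcal/mol for the barrier in electronic energy above the separated molecules at ωB97M-V/def2-TZVP//B3LYP-D3(BJ)/def2-SVP in the gas phase came out 1.1 kcal/mol too low, which counts as a hit. The energy change over the whole step enters as a reaction energy in electronic energy between the separate, relaxed molecules of the two sides at ωB97M-V/def2-TZVP//B3LYP-D3(BJ)/def2-SVP in the gas phase that comes to -14.5 kcal/mol.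

One question is left: how far have the four bonds come at the top? A word on terms: by bond order is meant the Wiberg bond order in the IAO basis, by charge the IAO charge, at B3LYP-D3(BJ)/def2-SVP. Among the forming bonds, N2-C3 has made 60% of its change in bond order at the transition state, while H2-C9 has made 36% of its change in bond order. Among the breaking bonds, N2-H2 has made 50% of its change in bond order, and C3-C9 has made 56% of its change in bond order. Across the ring, on average the four forming and breaking bonds stand at 50% of their change in bond order. As to the place of the saddle point on the path, the blind forecast that the transition state would be central holds: the transition state is central.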